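What does the barrier of this step come to in two kinds of calculation, and what do I allow for on a next step like it?

Let us start from the drawing, `N#C[CH2:6][NH:1][CH:8]=[O:2]>>[H]/[N:1]=[CH:8]/[O:2][CH2:6]C#N`, where a cyano group sits on the methylene carbon C6, and C6 is bonded to the nitrogen N1. The bonds that change in this step: a carbon-oxygen bond forms, a carbon-nitrogen bond breaks, a carbon-nitrogen single bond becomes a double bond and a carbon-oxygen double bond becomes a single bond; the members of its class, steps that start from one molecule, drawn from two public data sets and recomputed here, share this pattern. The class takes in which changing bonds share an atom and leaves out all else in a structure; in size the members go up to 10 non-hydrogen atoms.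

The reactant is a formamide. N1 carries one hydrogen and two carbon substituents, the cyanomethyl group through C6 and the formyl group through C8, and C8 bears one hydrogen and the double-bonded oxygen O2. The reacting atoms lie in the chain O2, C8, N1, C6. The new bond O2-C6 joins the two ends of that chain, and N1-C6 breaks. C8-N1 rises to a double bond, and O2-C8 drops to a single bond. At the saddle point the reacting atoms form a ring of four atoms. What is new in the product is an imidate link: O2 now bears the cyanomethyl group and stands between C6 and C8, and N1, with its hydrogen, is bonded to C8 alone.

Electronic energies in the gas phase, barriers from the minimum at the reactant end of the path; both levels on geometries from B3LYP-D3(BJ)/def2-SVP. -3.6 kcal/mol: by so much this step's barrier moves from M06-2X/def2-TZVP, 77.7 kcal/mol, to ωB97M-V/def2-TZVP, 74.1 kcal/mol. Eight of ten of the 122 steps of its class computed alike show a move between -3.6 kcal/mol and -1.6 kcal/mol, with a median of -2.3 kcal/mol: this step lies at the lower edge of that span. The barrier at ωB97M-V/def2-TZVP of a next step computed alike is estimated by its barrier at M06-2X/def2-TZVP with the class's median added, give or take 1.3 kcal/mol: eight of ten or more of the counted steps lay inside. Left as it stands, this step's 77.7 kcal/mol at M06-2X/def2-TZVP lies 3.6 kcal/mol from its barrier at ωB97M-V/def2-TZVP; the class's median added gives a sum of 75.4 kcal/mol, 1.3 kcal/mol away: within the allowance. The 122 steps counted include this step.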